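How do I read this step from its structures alone?

Start at the reacting atoms of the step as drawn, `O=[C:4]=[CH:5]Br.C1CC([CH:3]=[O:9])C1>>O=[C:4]1[C@@H:5](Br)[C@H:3](C2CCC2)[O:9]1`, where a bromine sits on C5 and a cyclobutyl group sits on C3. As drawn, from left to right, this step is a [2+2] cycloaddition of a ketene with a carbonyl compound to a beta-lactone. Two molecules stand on the left of the arrow. One of them, `O=[C:4]=[CH:5]Br`, is the ketene: C4 is the central carbon of its cumulated chain, and C5 is the end carbon that carries the bromine. The other, `C1CC([CH:3]=[O:9])C1`, is an aldehyde, with C3 as its carbonyl carbon and O9 as its carbonyl oxygen. Each of the two brings one double bond to the reaction, C5-C4 from the ketene and C3-O9 from the aldehyde.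

The right of the arrow holds a single molecule, `O=[C:4]1[O:9][C@@H:3](C2CCC2)[C@@H:5]1Br`, a four-membered lactone. Two bonds form. C5-C3 is a new bond, and it joins the end carbon of the ketene to the carbonyl carbon of the aldehyde. C4-O9 is a new bond as well, and it joins the central carbon of the ketene to the oxygen of the aldehyde. C5-C4 drops to a single bond, and C3-O9 drops to a single bond. C4 is now the carbonyl carbon of the lactone, and O9 is its ring oxygen. The drawing gives both C5 and C3 a defined configuration in the product. Every atom of the two partners reappears in that product, and nothing is split off.

The geometries, the harmonic frequencies and the energies all come from one level, B3LYP-D3(BJ)/def2-SVP in the gas phase; in this class two molecules become one; both reaction energies are differences between the separate, relaxed molecules of the two sides, product side less reactant side; free energies are for ideal gases at 298.15 K, each species at 1 atm. This step's reaction energy: -37.7 kcal/mol in electronic energy, -19.5 kcal/mol in free energy; the correction is +18.2 kcal/mol. The entropy term alone comes to +14.6 kcal/mol: the product is one molecule where two moved and turned freely, and that motion is now vibration; the rest of the correction, +3.6 kcal/mol, is zero-point energy and thermal enthalpy. Class aside, over 22,021 computed steps in which two molecules become one, none larger than 28 non-hydrogen atoms, the middle one of the corrections is +18.1 kcal/mol; four in five stay between +16.1 kcal/mol and +19.7 kcal/mol; for a similar step of a class not counted here: add 18.1 kcal/mol to its electronic reaction energy; margin 2.0 kcal/mol. That count is mostly of cycloadditions, though, and a whole class of any kind can lie outside its margin, often at about 15 kcal/mol. The 383 steps counted for this class have their median correction at +18.2 kcal/mol, and four in five of the corrections lie between +17.1 kcal/mol and +19.0 kcal/mol; this step's own correction lies inside that range. For a further step of the class: add 18.2 kcal/mol to its electronic reaction energy to obtain the one in free energy; margin 1.1 kcal/mol (how far that range reaches from its median); it is the correction's spread that the margin measures: how accurate the reaction energy is at this level is another matter. This step by the coarser rule: -19.6 kcal/mol, against -19.5 kcal/mol from the calculation, a gap of 0.1 kcal/mol, inside that rule's margin of 2.0 kcal/mol. With the class's median, -37.7 kcal/mol plus 18.2 kcal/mol, the estimate for this step, -19.5 kcal/mol, meets the computed value to the tenth; the nearer estimate is the class's.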